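Question: which bonds have to be made and broken in `[H]/N=[CH:6]\[O:2][CH2:4]O>>O[CH:4]=[O:2].N=[CH2:6]`, and what barrier does this step have in each of two kinds of calculation?

This step is classed by the bonds that change in it: a carbon-hydrogen bond forms, a carbon-hydrogen bond breaks, a carbon-oxygen bond breaks and a carbon-oxygen single bond becomes a double bond; the other members are steps that start from one molecule, taken from two public data sets and computed anew, that share this pattern. Of a structure only the changing bonds, and which of them have an atom in common, decide on membership; 9 non-hydrogen atoms is the largest member's size.

The bond to be made is C6-H4; the bonds to be broken are C4-H4 and C6-O2, and C4-O2 rises to a double bond. The reactant is a single open-chain molecule in which O2 links C4 and C6. C6 is the carbon of an imine unit: it bears one hydrogen of its own, a double bond to a nitrogen that carries a hydrogen, and its single bond to O2. C4 is a saturated carbon: it bears H4, a second hydrogen, a hydroxyl group and its single bond to O2. At the saddle point the reacting atoms C6, O2, C4 and H4 form a ring of four atoms. One molecule gives two. New in the products are the C6-H4 bond of methanimine, whose C6 now bears two hydrogens beside its double bond to nitrogen, and the C4-O2 double bond of formic acid, whose C4 now bears one hydrogen and the hydroxyl group.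

Geometries from B3LYP-D3(BJ)/def2-SVP; on them electronic energies in the gas phase, barriers from the minimum at the reactant end of the path. Between M06-2X/def2-TZVP and ωB97M-V/def2-TZVP this step's barrier moves by -2.3 kcal/mol: from 74.8 kcal/mol to 72.5 kcal/mol. Eight of ten of the 64 steps of its class computed alike show a move between -2.9 kcal/mol and -1.5 kcal/mol, with a median of -2.3 kcal/mol: this step lies inside that span. To estimate the barrier at ωB97M-V/def2-TZVP of a next step computed alike, take its barrier at M06-2X/def2-TZVP, add the median of the class and keep 0.8 kcal/mol as allowance; eight of ten or more of the counted steps lay inside. Two distances for this step: 2.3 kcal/mol between its barriers at M06-2X/def2-TZVP and at ωB97M-V/def2-TZVP as they stand, 0.0 kcal/mol once the median is added (72.5 kcal/mol): the latter is within the allowance. This step is itself among the 64 steps counted.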